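`C[C@H:2]1[O:3][C:9](=O)[CH2:7][CH:4]=[C:6]1c1ccoc1>>C/[CH:2]=[C:6](\c1ccoc1)[CH:4]=[CH2:7].O=[C:9]=[O:3]`

`CC(C)[C:6]1=[CH:4][CH2:7][C:9](=O)[O:3][C@H:2]1C>>CC(C)/[C:6]([CH:4]=[CH2:7])=[CH:2]\C.O=[C:9]=[O:3]`

The pair shown is made of two reactions of a single class: from left to right as drawn, a retro-hetero-Diels-Alder loss of carbon dioxide from a 3,6-dihydro-2-pyranone to a diene each time.

The 3-furyl member and the isopropyl member share one ring and one set of bond changes. On the left-hand side of each stands a single molecule, a six-membered ring that holds an ester group. Its ring atoms run C2, O3, C9, C7, C4, C6 and back to C2: C2 carries a methyl group and a hydrogen, C9 a carbonyl oxygen, C7 two hydrogens, and a double bond joins C4 to C6. On the right-hand side of each stand two molecules: carbon dioxide, built from C9, O3 and the carbonyl oxygen, and an open-chain diene with the carbon sequence C2, C6, C4, C7. The bonds C7-C9 and C2-O3 break. C7-C4 and C6-C2 rise to double bonds, O3-C9 rises to a double bond, and C4-C6 drops to a single bond. The one group that changes stands on C6: a 3-furyl ring in the 3-furyl member, an isopropyl group in the isopropyl member. On the right-hand side it still stands on C6, now an inner carbon of the diene. C6 is itself an atom whose bonds change, and it is next to C2, which gives up its bond to O3.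

Either member's reaction energy is a difference between the separate, relaxed molecules of the two sides: right-hand side less left-hand side; the four numbers rest on the structures optimised at B3LYP-D3(BJ)/def2-SVP; lower means more negative or less positive, and a lower member is named only where the two differ by more than 1.0 kcal/mol; neither the kind of energy nor the medium changes: each number is an electronic reaction energy in the gas phase. At B3LYP-D3(BJ)/def2-SVP the 3-furyl member shows a reaction energy of 6.0 kcal/mol, the isopropyl member one of 7.3 kcal/mol: a difference of 1.3 kcal/mol, and the 3-furyl member lies lower. The 3-furyl member has a reaction energy of 5.3 kcal/mol at ωB97M-V/def2-TZVP, the isopropyl member one of 8.1 kcal/mol; the two differ by 2.8 kcal/mol, with the 3-furyl member the lower. Subtracting the 3-furyl member's reaction energy from the isopropyl member's gives the energy of a formal exchange: the isopropyl member's reaction forwards, the 3-furyl member's backwards. Between B3LYP-D3(BJ)/def2-SVP and ωB97M-V/def2-TZVP the shifts in reaction energy are -0.7 kcal/mol for the 3-furyl member, +0.8 kcal/mol for the isopropyl member; that takes the difference from +1.3 kcal/mol to +2.8 kcal/mol: a change of 1.5 kcal/mol. In this class, where 387 pairs of 306 reactions are counted, one reaction energy shifts by 1.3 kcal/mol and a pair's difference by 0.4 kcal/mol (median sizes); in eight pairs out of ten the difference changes by 1.2 kcal/mol at most; for the 285 pairs that can be ranked at B3LYP-D3(BJ)/def2-SVP, the ranking at ωB97M-V/def2-TZVP is the same in 254, reversed in none and too close to call in 31; this pair was itself counted. If a further pair from the class is to be judged, carry the difference at B3LYP-D3(BJ)/def2-SVP over unchanged; eight times out of ten the difference at ωB97M-V/def2-TZVP lies within 1.2 kcal/mol of that; the ranking is kept in 254 of 285 ranked pairs; the 0.4 kcal/mol of a difference compares with 1.3 kcal/mol for a reaction energy on its own: at least double; whether either level is right in itself, these counts do not say. The rule, applied to this pair, misses by 1.5 kcal/mol, outside the 1.2 kcal/mol allowed; the 3-furyl member stays the lower member, at B3LYP-D3(BJ)/def2-SVP and at ωB97M-V/def2-TZVP.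

How often such an estimate holds was counted on some computed cases of the class; for further cases it may hold less often.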